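On seeing `C([C@@]1(c2ccc3n2ncnc3N)O[C@H](CO)[C@H:7]([O:1][C:8](C)=[O:5])[C@H:3]1O)=C>>c1(n2ncnc(N)c2cc1)[C@]1(C=C)O[C@H](CO)[CH:7]=[C:3]1O.[C:8](C)([OH:5])=[O:1]`, the forecaster thought of a cyclic transfer in which the carbonyl oxygen O5 would reach across to take H3 from C3 as C7-O1 would break. As drawn, the step is a loss of acetic acid from an acetate.

The five-membered ring of the reactant carries the acetate on C7 through O1, and the neighbouring ring carbon C3 bears a hydroxyl group and H3. Between the drawings O5-H3 forms, and C7-O1 and C3-H3 break. C7-C3 becomes double, C8-O5 becomes a single bond and O1-C8 rises to a double bond. In the products the hydroxyl group stands on C3 of the new ring double bond, and O5 bears the former H3 in acetic acid.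

The forecaster judged that H3 lay on the same ring face as the acetate. It reasoned that the ring could nearly eclipse the two groups. The forecaster expected C7-O1 to stretch well ahead, with partial cationic character on C7 and partial anionic character on the acetate. The forecaster reasoned that this separation of charge would govern the barrier. Oxygen-bearing carbons on both sides of C7 should disfavour that cationic character and raise the barrier somewhat. The forecaster argued that the hydroxyl group on C3 should support the developing double bond and slightly acidify H3. The forecaster assumed that the free-energy barrier would stay close to the electronic one. For the proton, the forecaster expected a transition state near the middle of the transfer, since the carbonyl oxygen of the departing acetate should be strongly basic by then. On that reasoning the forecaster guessed a length for C3-H3 and another for O5-H3.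

Behind both energies and geometries stands OrbMol v2, a neural network potential. The potential imitates ωB97M-V in def2-TZVPD. The electronic energies were corrected by a small network trained on related steps at the potential's target DFT level. Gas-phase free energy (Grimme's treatment of low modes, 1 atm and 298 K) is meant, measured from the path's first minimum.

The calculation gives the step a 38.8 kcal/mol barrier. The blind guess of 45.0 kcal/mol for the barrier came out 6.2 kcal/mol too high. The overall step has a reaction energy of -5.8 kcal/mol between the minima at either end, where the products stay together as one complex. The path began from one starting conformer.

On the acetate side of the ring, the optimised structures show C7-O1 of length 1.45 Å at the path's reactant end and C7-O1 measuring 2.09 Å in the transition structure. Wiberg bond orders stem from GFN2-xTB. The saddle point has a bond order of 0.25 for C7-O1. Within the acetate unit, the same structure has a bond order of 1.43 for C8-O5 and a bond order of 1.47 for O1-C8. The ring bond between the two carbons has a bond order of 1.32 for C7-C3.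

H3 comes next, and on its carbon side the saddle point has a bond order of 0.49 for C3-H3. The geometries show C3-H3 measuring 1.09 Å at the start of the path and C3-H3 measuring 1.27 Å at the saddle point. The forecast of 1.32 Å for C3-H3 was 0.05 Å too long.

On the oxygen side of H3, the saddle point has a bond order of 0.31 for O5-H3. The computed structures give an O5-H3 separation of 0.98 Å at the product end of the path and O5-H3 measuring 1.38 Å at the saddle. The forecast of 1.29 Å for O5-H3 turned out 0.09 Å too short. Not drawn is a hydrogen bond at the transition state and at the end, from a hydroxyl hydrogen to O1. Thermal terms were taken from the uncorrected potential.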